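`CC/[N:6]=[N+:8](/C)[O-:9].[CH:5]#[CH:3]`

The ring of atoms in which the bonds change has five members at the transition state: N6, N8, O9, C3 and C5, drawn from the two molecules of `CC/[N:6]=[N+:8](/C)[O-:9].[CH:5]#[CH:3]>>CC[N:6]1[N:8](C)[O:9][CH:3]=[CH:5]1`.

What does each molecule bring to that ring? The first brings a chain of three atoms, N6, N8 and O9. N6 carries the ethyl group and is double-bonded to N8. N8 carries the methyl group and the formal positive charge. O9 is singly bonded to N8 and carries the formal negative charge. The second molecule is acetylene, which brings C5 and C3, joined by a triple bond, each with one hydrogen and no other substituent.

Which atoms meet? The chain ends in N6 and O9, and these are the atoms that find new partners. As drawn, the product joins N6 to C5 and O9 to C3. Two bonds form, N6-C5 and O9-C3, and each end of the chain ties to one end of the carbon pair. The product is a five-membered ring.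

What becomes of the bonds already present? N6-N8 drops to a single bond. C5-C3 is triple in acetylene and double in the product, where it is the one multiple bond left. Both formal charges are gone from the drawing, so the product is neutral. N6 now has three single bonds, to the ethyl group, N8 and C5. N8 has three as well, to the methyl group, N6 and O9. O9 has two, to N8 and C3. Read round, the ring holds its three heteroatoms in a row and its two carbons side by side, each carbon still bearing its hydrogen.

What does this reorganisation cost?

Each number in a solvent rests on single points at the gas-phase geometries, in electronic energy at B3LYP-D3(BJ)/def2-SVP, and is set against the gas phase; the barrier is counted from the complex of the two partners; up to 0.5 kcal/mol counts as about the same.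

The calculation gives this step a barrier of 25.9 kcal/mol in the gas phase.

For acetonitrile, the conductor-like model raises the barrier by 1.8 kcal/mol; SMD raises it by 1.2 kcal/mol.

For toluene, the conductor-like model raises the barrier by 1.0 kcal/mol; SMD raises it by 0.3 kcal/mol: the second counts as about the same as in the gas phase.

In the conductor-like model the barrier comes out 0.8 kcal/mol higher in acetonitrile than in toluene.

Charges are IAO charges.

The labelled atoms are N6, N8 and O9 of the three-atom chain and C3 and C5 of acetylene; N6-C5 and O9-C3 form at them, N6-N8 drops to a single bond, and C5-C3 drops to a double bond.

Signs aside, the labelled atoms bear 0.33 e less charge at the transition state than at the reactant end of the path.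

In every 100 steps computed alike whose labelled atoms bear over 0.10 e less charge, signs aside, at the transition state, acetonitrile in the conductor-like model lowers the barrier in 31, raises it in 33 and leaves it about the same in 36: this step belongs to the 33 with the higher barrier; in SMD acetonitrile raises this step's barrier.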